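The six-membered ring of `N#C[C:3]1=[CH:6][CH:2]=[CH:7]CC1` carries a cyano group on C3, one end of the conjugated chain C3, C6, C2, C7. The other end, C7, bears a hydrogen, and each end is bonded to a ring methylene carbon. In `C[C:9]#[C:4]C=O` the aldehyde group stands on C4 and the methyl group on C9. The whole step is `N#C[C:3]1=[CH:6][CH:2]=[CH:7]CC1.C[C:9]#[C:4]C=O>>C[C:9]1=[C:4](C=O)[C@:3]2(C#N)CC[C@H:7]1[CH:2]=[CH:6]2`. Two bonds form, C3-C4 and C7-C9, which joins the carbon bearing the cyano group to the carbon bearing the aldehyde group. C3-C6 drops to a single bond, C2-C7 drops to a single bond, and C6-C2 rises to a double bond. C4-C9, a triple bond in the reactant, is drawn as a double bond in the product, where C3 and C7 are the bridgeheads of a bicycle with three bridges of two carbons each.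

The step drawn here, read from left to right, is a Diels-Alder reaction with an alkyne as the dienophile. Turning an acyl group about its bond to the alkyne carbon can give more than one saddle point, and only one of them is given here, so its barrier is not shown to be the lowest; a check of eight reactions of amide, aldehyde, trifluoromethyl ketone and diester alkynes (b3lyp-d3bj with def2-svp, up to five starts each) found two to four, the two lowest about the same in height on six, close on two.

The saddle point of this step and the minima on both sides were optimised at B3LYP-D3(BJ)/def2-SVP, and every other level here is a single point on those geometries. At the saddle point the reacting atoms form a ring of six atoms. How high is the barrier at each level, and how far apart do the numbers lie?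

Unless something else is named, barriers are counted from the separated molecules and given in electronic energy, in the gas phase, at B3LYP-D3(BJ)/def2-SVP. The optimised structures themselves give a barrier of 14.9 kcal/mol at B3LYP-D3(BJ)/def2-SVP in the gas phase, in electronic energy, above the separated molecules. The first single point comes to a barrier of 22.5 kcal/mol at M06-2X/def2-TZVP//B3LYP-D3(BJ)/def2-SVP in the gas phase, in electronic energy, above the separated molecules. The second single point yields a barrier of 23.8 kcal/mol at ωB97X-D/def2-TZVP//B3LYP-D3(BJ)/def2-SVP in the gas phase, in electronic energy, above the separated molecules.

Now the whole step, from the two reactants to the bicyclic product. The level of the optimisation places it at a reaction energy of -48.2 kcal/mol at B3LYP-D3(BJ)/def2-SVP in the gas phase, in electronic energy, between the separate, relaxed molecules of the two sides. Next comes a reaction energy of -44.5 kcal/mol at M06-2X/def2-TZVP//B3LYP-D3(BJ)/def2-SVP in the gas phase, in electronic energy, between the separate, relaxed molecules of the two sides. The remaining single point gives a reaction energy of -46.3 kcal/mol at ωB97X-D/def2-TZVP//B3LYP-D3(BJ)/def2-SVP in the gas phase, in electronic energy, between the separate, relaxed molecules of the two sides.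

What separates each single-point barrier from the barrier at the level of the optimisation? Set against B3LYP-D3(BJ)/def2-SVP, M06-2X/def2-TZVP//B3LYP-D3(BJ)/def2-SVP raises the barrier, counted from the separated molecules, by 7.6 kcal/mol; both barriers are in electronic energy in the gas phase. For the second single point, set against B3LYP-D3(BJ)/def2-SVP, ωB97X-D/def2-TZVP//B3LYP-D3(BJ)/def2-SVP raises the barrier, counted from the separated molecules, by 8.9 kcal/mol; both barriers are in electronic energy in the gas phase.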